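Start from what sits on the reacting atoms, with the reaction as drawn: `CC(=O)[N-:3][N+:6](C)=[CH2:9].C1CC1[CH:7]=[CH2:1]>>CC(=O)[N:3]1[N:6](C)[CH2:9][C@@H:7](C2CC2)[CH2:1]1`. The step drawn here, read from left to right, is a 1,3-dipolar cycloaddition of an azomethine imine to an alkene. In the azomethine imine `[CH2:9]=[N+:6](C)[N-:3]C(C)=O`, N3 carries an acetyl group and a formal negative charge. It is bonded to N6, which carries a methyl group and a formal positive charge. N6 is double-bonded to C9, a plain methylene end with two hydrogens. Worth keeping straight: the three-atom unit runs C9, N6, N3, and its two ends are C9 and N3. The alkene `[CH2:1]=[CH:7]C1CC1` has two ends as well. C7 bears one hydrogen and a cyclopropyl group, and that three-membered carbon ring stays intact as drawn. C1 is a terminal methylene with two hydrogens. Two bonds form: C9-C7 joins the carbon end of the azomethine imine to the substituted alkene carbon, and N3-C1 joins its nitrogen end to the terminal alkene carbon. C9-N6 drops to a single bond, and C7-C1 drops to a single bond. The transition state has the endo shape. The product `CC(=O)[N:3]1[CH2:1][C@H:7](C2CC2)[CH2:9][N:6]1C` has a new saturated five-membered ring of N3, N6, C9, C7 and C1, which holds both new bonds, and the formal charges are gone. N3 keeps the acetyl group, N6 keeps the methyl group, and C7, now a stereocentre, keeps the cyclopropyl group. Gas phase, electronic energies, barriers from the separated molecules; the geometries come from B3LYP-D3(BJ)/def2-SVP. This step's barrier is 8.0 kcal/mol at B3LYP-D3(BJ)/def2-SVP and 12.0 kcal/mol at B3LYP-D3(BJ)/def2-TZVP: it moves by +4.0 kcal/mol. That move has a median of +4.2 kcal/mol in its class (95 steps computed alike) and runs from +3.5 kcal/mol to +5.0 kcal/mol in eight of ten: this step lies inside that span. The barrier at B3LYP-D3(BJ)/def2-SVP with the class's median added came within 0.8 kcal/mol of the barrier at B3LYP-D3(BJ)/def2-TZVP in eight of ten or more of these steps: allow for as much on a next step of the class. For this step the sum is 12.2 kcal/mol and the barrier at B3LYP-D3(BJ)/def2-TZVP 12.0 kcal/mol: 0.2 kcal/mol apart, within the allowance; with nothing added the two barriers lie 4.0 kcal/mol apart; this step is itself among the 95 steps counted.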